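`C[N:8]1[C:2](=O)O[CH2:1][C:7]1=O`

The bonds that change lie in a ring of four atoms, C1, C2, N8 and C7, inside the five-membered ring of the reactant `C[N:8]1[C:2](=O)O[CH2:1][C:7]1=O`. In that reactant N8 carries a methyl group and sits between two carbonyl carbons, C2 and C7. C7 is bonded to the methylene carbon C1, and C1 is joined through the ring oxygen to C2. The products are `O=[C:2]1O[CH2:1]1`, a three-membered ring built from C1, C2 and that oxygen, and `C[N:8]=[C:7]=O`, in which N8 and C7 remain joined. Reading the two sides against each other gives the list of changes. C1-C2 forms. C1-C7 breaks. N8-C2 breaks. N8-C7, drawn single in the reactant, rises to a double bond in the product. The oxygen bridge between C1 and C2 is kept on both sides, so the new carbon-carbon bond closes a three-membered ring.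

Three questions are open. What are the distances across the four-membered array at the saddle point? Which of the two breaking bonds has given up the larger share of its bond order there? Does the saddle point look like the ring or like the two fragments?

On the distances, the calculation gives C1-C2 at 1.66 Å and C1-C7 at 2.36 Å and N8-C2 at 1.62 Å at the transition state. For the bookkeeping of bonding, charges are IAO charges and bond orders are Wiberg bond orders in the IAO basis, at B3LYP-D3(BJ)/def2-SVP on the data set's geometries. The two breaking bonds differ at the saddle point: the bond order of N8-C2 at the transition state, 0.63, is larger than that of C1-C7, 0.16. Expressed as shares of the change, C1-C7 stands at 83% of its change in bond order at the transition state, and N8-C2 stands at 42% of its change in bond order. The calculation finds that C1-C7 is further along than N8-C2 at the transition state. For the forming bond, C1-C2 stands at 64% of its change in bond order at the transition state, and C1-C2 is further along than N8-C2 at the transition state. The bond that stays, between nitrogen and its carbonyl carbon, appears as N8-C7 with a bond order of 1.55 at the transition state. Over all three, the three forming and breaking bonds have made 63% of their change in bond order on average, and the calculation's verdict is that the saddle point is late.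

How is the charge spread over the four atoms while the methylene carbon sits between its two carbonyl partners? The calculation gives -0.24 e on C1 at the transition state and -0.20 e on N8, beside 0.54 e on C7 and 0.54 e on C2.

Now the energies, with the convention stated once: unless something else is named, an energy here is an electronic energy at B3LYP-D3/TZVP in the gas phase, and a barrier is counted from the reactant as the data set optimised it on its own. The energies are the RGD1 data set's own, at B3LYP-D3/TZVP; the set assigned the saddle point to this reaction with a trained classifier and reports no path followed from it at a DFT level; bond orders and charges are ours, at B3LYP-D3(BJ)/def2-SVP on the data set's geometries. How high is the climb out of the five-membered ring? The calculation gives a barrier of 101.3 kcal/mol in electronic energy at B3LYP-D3/TZVP in the gas phase (above the reactant as the data set optimised it on its own). How do the two sides compare? The calculation gives a reaction energy of 57.5 kcal/mol in electronic energy at B3LYP-D3/TZVP in the gas phase (between the molecules of the two sides, each as the data set optimised it on its own). For the back reaction, in which the two fragments rebuild the ring, the calculation gives a reverse barrier of 43.8 kcal/mol in electronic energy at B3LYP-D3/TZVP in the gas phase (above the separate products, each as the data set optimised it on its own).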